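`N#Cc1cccc([C:2]#[N+:8][O-:3])c1.C[C:6]#[CH:5]>>C[c:6]1[c:2](-c2cccc(C#N)c2)[n:8][o:3][cH:5]1`

`N#Cc1cccc([C:2]#[N+:8][O-:3])c1.CO[C:6]#[CH:5]>>CO[c:6]1[c:2](-c2cccc(C#N)c2)[n:8][o:3][cH:5]1`

The two reactions drawn here belong to one class: read from left to right, each is a 1,3-dipolar cycloaddition of a nitrile oxide to an alkyne.

The nitrile oxide is the same in both reactions: a benzene ring with a cyano group, and at the meta position to that group the carbon C2. C2 is triple-bonded to N8, which carries the formal plus charge, and N8 is bonded to O3, which carries the formal minus charge. The partner in both is a terminal alkyne, with C6 triple-bonded to C5 and a hydrogen on C5.

Two bonds form, the same two in both members: C2-C6 and O3-C5. No bond breaks outright. C2-N8 drops to a double bond, and C6-C5 drops to a double bond. The cyano group takes no part in these changes as drawn.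

The one thing changed is the group on C6. In the methyl member, C6 carries a methyl group, attached through its carbon. In the methoxy member, C6 carries a methoxy group, attached through its oxygen. Either way the group sits directly on a reacting atom, one that takes on a new bond to C2.

Each product is an isoxazole, a ring of five atoms: O3, N8, C2, C6 and C5. The cyano-bearing benzene ring stands on C2, the hydrogen stays on C5, and the methyl or methoxy group stays on C6, right beside C2.

One set of geometries, from the gas phase, serves both media; the numbers compared are electronic energies at B3LYP-D3(BJ)/def2-SVP; which barrier is the lower is said only for gaps over 1.0 kcal/mol; the two barriers have the same kind of zero: the separated molecules.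

In the gas phase one finds a barrier of 12.9 kcal/mol for the methyl member and of 10.2 kcal/mol for the methoxy member; the gap is 2.7 kcal/mol, and the lower barrier is the methoxy member's.

The barriers in a conductor-like polarizable continuum model of acetonitrile are 14.7 kcal/mol for the methyl member and 13.7 kcal/mol for the methoxy member: the two lie 1.0 kcal/mol apart, too close to call.

Between the gas phase and the conductor-like model of acetonitrile the two barriers move by +1.8 kcal/mol (the methyl member) and +3.5 kcal/mol (the methoxy member); the gap, the methoxy member's barrier less the methyl member's, goes from -2.7 kcal/mol to -1.0 kcal/mol: a move of 1.7 kcal/mol.

Over 101 counted pairs, made of 82 reactions of this class, a barrier's move has a median size of 2.0 kcal/mol, a gap's move one of 0.3 kcal/mol, and eight of ten gaps move by no more than 0.9 kcal/mol; of the 51 pairs whose gap is called in the gas phase, the order in the conductor-like model of acetonitrile is the same in 43, the reverse in none and too close to call in 8; this pair is one of those counted.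

If a further pair of this class is in question, carry the gap over from the gas phase to the conductor-like model of acetonitrile unchanged and allow 0.9 kcal/mol, which covers eight cases of ten; the barriers themselves move at least twice as far: 2.0 kcal/mol in the median against 0.3 kcal/mol; these numbers leave aside how near the continuum model comes to the truth.

The gap of this pair moves by 1.7 kcal/mol, which lies beyond the 0.9 kcal/mol that covers eight cases of ten; the order of the two is called in the gas phase and too close to call in the conductor-like model of acetonitrile.

How often such an estimate holds was counted on some computed cases of the class; for further cases it may hold less often.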